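What does the drawing itself say? In `Cl[C:3]([CH:5]=[CH2:6])=[CH2:2].Fc1cccc(C[CH:8]=[O:4])c1>>Fc1cccc(C[C@@H:8]2[CH2:2][C:3](Cl)=[CH:5][CH2:6][O:4]2)c1` the diene `[CH2:6]=[CH:5][C:3](=[CH2:2])Cl` carries chlorine on C3, and the aldehyde `[O:4]=[CH:8]Cc1cccc(F)c1` offers C8 and O4. C2 closes onto C8 and C6 closes onto O4, and the new bonds C2-C8 and C6-O4 form. The product holds a ring of six atoms. The second reaction, `Cl[C:3]([CH:5]=[CH2:6])=[CH2:2].CN(C)C(=O)C[CH:8]=[O:4]>>CN(C)C(=O)C[C@@H:8]1[CH2:2][C:3](Cl)=[CH:5][CH2:6][O:4]1`, has the same diene and the aldehyde `CN(C)C(=O)CC=O`.

Where exactly is the difference? C8 carries a methylene in both aldehydes, and that methylene carries either the 3-fluorophenyl ring or the dimethylcarbamoyl group. The varied group stands neither on a reacting atom nor next to one: it sits further off, with the methylene between it and C8.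

From the structures the forecaster reasoned that each group would act mainly by induction through that methylene. The forecaster expected the amide carbonyl to pull harder than the ring and to leave C8 more electrophilic. It judged that this pull would outweigh the contact the aryl ring could make with the diene. The forecaster concluded that the dimethylcarbamoyl member would have the lower barrier, and it expected the gap to be small because both effects would act through a saturated carbon.

Unless something else is named, an energy here is an electronic energy at ωB97M-V/def2-TZVP on geometries from B3LYP-D3(BJ)/def2-SVP in the gas phase and a barrier is counted from the separated molecules. On the direction of the change, the blind forecast that the dimethylcarbamoyl member would have the lower barrier holds: the barrier in electronic energy above the separated molecules at ωB97M-V/def2-TZVP//B3LYP-D3(BJ)/def2-SVP in the gas phase for the 3-fluorophenyl member, 23.2 kcal/mol, is higher than that for the dimethylcarbamoyl member, 21.4 kcal/mol. How wide is the gap? In the calculation, the barrier in electronic energy above the separated molecules at ωB97M-V/def2-TZVP//B3LYP-D3(BJ)/def2-SVP in the gas phase of the 3-fluorophenyl member lies 1.8 kcal/mol above that of the dimethylcarbamoyl member. The blind forecast of 1.5 kcal/mol for the gap by which the dimethylcarbamoyl member would lie below the other, both barriers taken in electronic energy above the separated molecules at ωB97M-V/def2-TZVP//B3LYP-D3(BJ)/def2-SVP in the gas phase, came out 0.3 kcal/mol too small, which counts as a hit.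

A gap in energy leaves open what differs in the structures, and that has to be looked at atom by atom. One convention comes in here: by bond order is meant the Wiberg bond order in the IAO basis, by charge the IAO charge, at B3LYP-D3(BJ)/def2-SVP. The varied group hangs from the methylene on C8. The bond to ask about next is C2-C8, and with it the partner bond C6-O4. The 3-fluorophenyl member has lengths of 2.07 Å for C2-C8 and 2.01 Å for C6-O4 at the transition state of the 3-fluorophenyl member. The dimethylcarbamoyl member has lengths of 2.03 Å for C2-C8 and 2.02 Å for C6-O4 at the transition state of the dimethylcarbamoyl member. Which distance separates the pair? In the optimised structures, C2-C8 at the transition state of the dimethylcarbamoyl member, 2.03 Å, is shorter than that bond at the transition state of the 3-fluorophenyl member, 2.07 Å.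

What about the other distance and the charges on the reacting atoms? The two members are about the same in the C6-O4 distance, the charge on C2, the charge on C6, the charge on C8 and the charge on O4, all at the transition state. How far along the path do the two saddle points stand? The transition state is central in both members. Where does the step end? The reaction energy in electronic energy between the separate, relaxed molecules of the two sides at ωB97M-V/def2-TZVP//B3LYP-D3(BJ)/def2-SVP in the gas phase for the dimethylcarbamoyl member, -30.0 kcal/mol, and that for the 3-fluorophenyl member, -29.9 kcal/mol, are about the same.

One question remains for a sceptic: how much hangs on the method used for the energies? For comparison, the barrier in electronic energy above the separated molecules at B3LYP-D3(BJ)/def2-SVP in the gas phase for the 3-fluorophenyl member, 16.7 kcal/mol, is higher than that for the dimethylcarbamoyl member, 15.6 kcal/mol.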